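`[CH:9]#[N+:7][NH-:5].C1CC1[C:8]#[CH:6]`

Here are the atoms whose bonds have to be made and broken, C9, N7, N5, C8 and C6, in the reaction as drawn: `[CH:9]#[N+:7][NH-:5].C1CC1[C:8]#[CH:6]>>C1CC1[c:8]1[nH:5][n:7][cH:9][cH:6]1`. The step drawn here, read from left to right, is a 1,3-dipolar cycloaddition of a nitrile imine to an alkyne. Two bonds have to be made, C9-C6 and N5-C8, and as drawn no bond breaks outright. The left-hand molecule, `[CH:9]#[N+:7][NH-:5]`, is a chain of three heavy atoms with N7 in the middle. C9 carries one hydrogen and is joined to N7 by a triple bond. N7 bears the formal positive charge. N5 carries one hydrogen and the formal negative charge, and a single bond joins it to N7. The partner, `[CH:6]#[C:8]C1CC1`, is an alkyne with its triple bond between C6 and C8. C6 is the terminal carbon and carries one hydrogen. C8 carries a cyclopropyl group, a ring of three carbons, and none of the bonds of that ring is among those that change. C9-N7 and C6-C8 are each drawn as triple bonds on the left and as ring bonds on the right. At the saddle point the reacting atoms C9, N7, N5, C8 and C6 form a ring of five atoms. The product, `[cH:9]1[cH:6][c:8](C2CC2)[nH:5][n:7]1`, is a pyrazole, with a new five-membered ring of three carbons and two nitrogens closed by C9-C6 and N5-C8. Its formal charges are gone, and N7 carries nothing beyond its two ring neighbours, N5 and C9. N5, C9 and C6 each keep their hydrogen, and C8 keeps the cyclopropyl group. Gas phase, electronic energies, barriers from the separated molecules; the geometries come from B3LYP-D3(BJ)/def2-SVP. The barrier of this step: 11.4 kcal/mol at M06-2X/def2-TZVP; 9.9 kcal/mol at ωB97M-V/def2-TZVP; the move, -1.5 kcal/mol. Over 103 steps of the class, computed alike, that change has a median of -1.5 kcal/mol; its middle eight tenths run from -2.1 kcal/mol to -1.1 kcal/mol: this step lies inside that span. Add the class's median to a barrier at M06-2X/def2-TZVP: in eight of ten or more of these steps the sum lay within 0.6 kcal/mol of the barrier at ωB97M-V/def2-TZVP; on a next step of the class allow for as much. Tried on this step: 9.9 kcal/mol expected, 9.9 kcal/mol found at ωB97M-V/def2-TZVP: off by 0.0 kcal/mol, inside the allowance.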